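Which bonds have to be made and which broken in `COCc1ccc(/[N:4]=[CH:7]/[C:8](C)=[N+:3]=[N-:2])cc1>>COCc1ccc(-[n:4]2[cH:7][c:8](C)[n:3][n:2]2)cc1`? One bond forms, N4-N2, and none breaks.

The step drawn here, read from left to right, is a ring closure of an alpha-diazoimine to a 1,2,3-triazole.

What is the molecule on the left? It is an open chain of five atoms attached to a benzene ring: N4, C7, C8, N3, N2. N4 is the imine nitrogen, and N4-C7 is drawn as a double bond. C8 is the diazo carbon, C7-C8 is drawn as a single bond, and N3 and N2 are the inner and the terminal nitrogen of the diazo group.

What is the molecule on the right? It is a triazole, a ring of five atoms, three of them nitrogen. The same atoms stand on both sides, one molecule on each. The new bond N4-N2 joins the two ends of the chain.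

What becomes of the bonds along the chain? Written with localised bonds, the ring has N4-C7 and C8-N3 each drop to a single bond, and C7-C8 rises to a double bond.

Where are the formal charges? On the left, N3 carries a formal plus charge and N2 a formal minus charge. The triazole is drawn with no formal charge on any atom.

What sits at the reacting atoms? N4 carries the benzene ring, which holds a methoxymethyl group para to N4. C8 carries a methyl group, and C7 carries a hydrogen.

The two reaction energies told here are taken between the minima at the two ends of the path, as the product side's energy less the reactant side's; throughout this class one molecule becomes another; everything here is at B3LYP-D3(BJ)/def2-SVP in the gas phase, the geometries and harmonic frequencies too.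

This step's reaction energy is -21.2 kcal/mol in electronic energy and -19.2 kcal/mol with zero-point energy: a correction of +2.0 kcal/mol.

Every vibration keeps some energy even at absolute zero, its zero-point energy; as many molecules leave as entered, and what changes is how stiff the vibrations are.

For the 550 computed steps of whatever class in which one molecule becomes another, the largest with 23 non-hydrogen atoms, the median of the corrections is +0.3 kcal/mol and four in five fall between -1.0 kcal/mol and +2.1 kcal/mol; where no class is known, nothing is added to the electronic reaction energy; keep a margin of 1.8 kcal/mol.

Set apart as this class, 38 counted steps show a median correction of +2.0 kcal/mol, with +2.0 kcal/mol to +2.2 kcal/mol for four in five; this step lies at the lower end of that range.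

Knowing the class sharpens the estimate: add 2.0 kcal/mol to the electronic reaction energy of a further step to reach the one with zero-point energy, margin 0.2 kcal/mol, as far as that range reaches from the median; neither margin says how accurate a reaction energy is at this level: each measures the spread of the correction.

This step by the coarser rule: -21.2 kcal/mol unchanged, against -19.2 kcal/mol from the calculation, a gap of 2.0 kcal/mol, outside that rule's margin of 1.8 kcal/mol.

The class's rule on this step: -21.2 kcal/mol plus 2.0 kcal/mol gives -19.2 kcal/mol, which is the computed value to the tenth; here the class's rule comes nearer.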